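The five-membered ring of `O=[S:8]1(=O)[CH2:3][CH:2]=[CH:9][C@H:4]1Br` carries a sulfonyl group at S8, and the two ring neighbours of that sulfur differ. C3 is a methylene group, whereas C4 is a stereocentre bearing one hydrogen and the bromine atom. The ring's double bond joins C2 and C9, with C2 attached to C3 and C9 attached to C4. On the product side, S8 and its two oxygens have left as `O=[S:8]=O`, and the four carbons remain as the open chain `Br/[CH:4]=[CH:9]\[CH:2]=[CH2:3]`, with the bromine still on C4. Two bonds break, C3-S8 and C4-S8. Within the carbon chain, C3-C2 rises to a double bond, C9-C4 rises to a double bond, and C2-C9 drops to a single bond.

How high does the saddle point of this step stand above the ring? How far does that height differ from one level to another on a fixed set of structures? And what separates the two sides of the reaction at each level?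

The saddle point and the minima on both sides were optimised at B3LYP-D3(BJ)/def2-SVP; PBE0-D3(BJ)/def2-TZVP and ωB97M-V/def2-TZVP are single points on those structures. The level is B3LYP-D3(BJ)/def2-SVP in the gas phase and the energies are given in electronic energy, unless something else is named; a barrier is counted from the reactant at its lowest located minimum. The shifts come ahead of the barriers themselves. For the first of the two single points, going from B3LYP-D3(BJ)/def2-SVP to PBE0-D3(BJ)/def2-TZVP//B3LYP-D3(BJ)/def2-SVP, in electronic energy in the gas phase, raises the barrier, counted from the reactant at its lowest located minimum, by 13.3 kcal/mol. For the second, going from B3LYP-D3(BJ)/def2-SVP to ωB97M-V/def2-TZVP//B3LYP-D3(BJ)/def2-SVP, in electronic energy in the gas phase, raises the barrier, counted from the reactant at its lowest located minimum, by 14.6 kcal/mol.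

With the shifts in place, the heights themselves can be stated. With the saddle point and the minima on both sides kept as optimised at B3LYP-D3(BJ)/def2-SVP, the barrier in electronic energy above the reactant at its lowest located minimum in the gas phase comes to 21.7 kcal/mol at B3LYP-D3(BJ)/def2-SVP, 35.0 kcal/mol at PBE0-D3(BJ)/def2-TZVP and 36.3 kcal/mol at ωB97M-V/def2-TZVP.

Now the two sides of the reaction, with the ring on one side and the pair of products on the other. The calculation assigns the step a 2.9 kcal/mol reaction energy in electronic energy between the separate, relaxed molecules of the two sides at B3LYP-D3(BJ)/def2-SVP in the gas phase. Next comes a 19.7 kcal/mol reaction energy in electronic energy between the separate, relaxed molecules of the two sides at PBE0-D3(BJ)/def2-TZVP//B3LYP-D3(BJ)/def2-SVP in the gas phase. Then comes a 12.7 kcal/mol reaction energy in electronic energy between the separate, relaxed molecules of the two sides at ωB97M-V/def2-TZVP//B3LYP-D3(BJ)/def2-SVP in the gas phase.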